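`CC[C:1]#[N+:7][N-:8]C.COC[C:6](C)=[CH2:5]>>CC[C:1]1=[N:7][N:8](C)[C@:6](C)(COC)[CH2:5]1`

`CC[C:1]#[N+:7][N-:8]C.CC(=O)[C:6](C)=[CH2:5]>>CC[C:1]1=[N:7][N:8](C)[C@@:6](C)(C(C)=O)[CH2:5]1`

The pair shown is made of two reactions of a single class: each time, from left to right as drawn, a 1,3-dipolar cycloaddition of a nitrile imine to an alkene.

One group separates the two structures: C6 of the alkene bears a methoxymethyl group in the methoxymethyl member and an acetyl group in the acetyl member. On the left-hand side of each reaction stand two molecules. One is the same nitrile imine in both members, with C1 triple-bonded to N7, a positive formal charge on N7 and a negative one on N8. The other is the alkene, whose methylene end C5 is double-bonded to C6. On the right-hand side stands one molecule, a neutral five-membered ring of C1, N7, N8, C6 and C5. Two bonds form, C1-C5 and N8-C6, and none breaks. C5-C6 drops to a single bond, C1-N7 is drawn double, and the formal charges on N7 and N8 are gone. The changed group sits directly on C6, an atom whose bonds change, on each side: on a carbon of the double bond at the left, and on the ring carbon bonded to N8 and C5 at the right. In the acetyl member its carbonyl carbon is the atom joined to C6; in the methoxymethyl member its methylene carbon is, with the oxygen beyond it.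

Neither the level nor the medium changes: each number is a reaction energy at B3LYP-D3(BJ)/def2-SVP in the gas phase; two reaction energies within 1.0 kcal/mol of each other are too close to call; otherwise the more negative one is named as the lower; for both members the reaction energy is taken between the separate, relaxed molecules of the two sides, right-hand side less left-hand side; neither kind of energy has structures of its own: structures and harmonic frequencies are those of B3LYP-D3(BJ)/def2-SVP; free energy is meant at 298.15 K, with each molecule as an ideal gas at 1 atm; both reactions join two molecules into one; the entropy lost with the free motion of two molecules enters only the free energy, with a plus sign. For the reaction energy in electronic energy the calculation returns -65.9 kcal/mol for the methoxymethyl member and -63.6 kcal/mol for the acetyl member: a difference of 2.3 kcal/mol, and the methoxymethyl member lies lower. The reaction energies in free energy are -45.9 kcal/mol (the methoxymethyl member) and -44.0 kcal/mol (the acetyl member); the two differ by 1.9 kcal/mol, with the methoxymethyl member the lower. Subtracting the methoxymethyl member's reaction energy from the acetyl member's gives the energy of a formal exchange: the acetyl member's reaction forwards, the methoxymethyl member's backwards. As the kind of energy changes, the methoxymethyl member's reaction energy shifts by +20.0 kcal/mol, the acetyl member's by +19.6 kcal/mol; the difference was +2.3 kcal/mol and becomes +1.9 kcal/mol: a change of 0.4 kcal/mol. The count for this class covers 178 pairs built from 213 reactions: the median sizes are 19.4 kcal/mol for the shift of a reaction energy and 0.4 kcal/mol for the change of a difference; in eight pairs out of ten the change stays at 0.8 kcal/mol or less; a lower member is named in electronic energy in 123 pairs; in free energy that member stays lower in 113, gives way in none, and the call is too close in 10; this pair was itself counted for the class. On a further pair from this class, take the difference as it stands in electronic energy and use that value in free energy: eight pairs out of ten stay within 0.8 kcal/mol; the lower member stays the lower in 113 of 123 pairs that can be ranked; for a single reaction energy the median shift is 19.4 kcal/mol: at least twice a difference's 0.4 kcal/mol; the accuracy of the harmonic treatment is not what these counts test. This pair's own difference changes by 0.4 kcal/mol between the two settings, within the rule's 0.8 kcal/mol; the ranking is the same both times: the methoxymethyl member lies lower in electronic energy and in free energy.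

How often such an estimate holds was counted on some computed cases of the class; for further cases it may hold less often.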